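Take the reaction as drawn: `C[CH:5]=[N+:8]=[N-:3].CC(C)[C:2]#[C:6]C>>CC(C)[C:2]1=[C:6](C)[N:3]=[N:8][C@@H:5]1C`. On the diazo side, C5 carries a methyl group and a hydrogen and is joined to N8, with N3 at the far end of the chain. On the alkyne side, C2 carries an isopropyl group and C6 a methyl group. The step drawn here, read from left to right, is a 1,3-dipolar cycloaddition of a diazo compound to an alkyne. Two bonds form, C5-C2 and N3-C6, and they close a ring of five atoms. C5-N8 drops to a single bond, and the triple bond C2-C6 ends as a ring double bond.

The forecaster reasoned that an alkyne carrying only alkyl groups would be a poor partner for the diazo compound. It reasoned that the isopropyl group would hinder the approach of C5 to C2. The forecaster expected a further cost from bending both alkyne substituents out of line. The forecaster reasoned that using up the high-energy diazo group would release plenty of energy. It expected the saturated C5 in the product to temper this, but the reaction energy should still be clearly negative.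

Now for the numbers. What follows is electronic energy at ωB97M-V/def2-TZVP on geometries from B3LYP-D3(BJ)/def2-SVP in the gas phase, with each barrier counted from the separated molecules, wherever nothing else is named. For the climb to the transition state, the calculation gives a barrier of 17.3 kcal/mol at ωB97M-V/def2-TZVP//B3LYP-D3(BJ)/def2-SVP in the gas phase, in electronic energy, above the separated molecules. The blind forecast of 21.0 kcal/mol for the barrier in electronic energy above the separated molecules at ωB97M-V/def2-TZVP//B3LYP-D3(BJ)/def2-SVP in the gas phase lies 3.7 kcal/mol over the calculated value.

A chemist planning a reaction rarely stops at that one figure, and the same transition state carries other values. Zero-point energy comes next, with a barrier of 18.5 kcal/mol at ωB97M-V/def2-TZVP//B3LYP-D3(BJ)/def2-SVP in the gas phase, in electronic energy with zero-point energy, above the separated molecules. The enthalpy of activation is the heat content of the transition state minus that of the separated molecules. For this step, enthalpy comes to a barrier of 17.8 kcal/mol at ωB97M-V/def2-TZVP//B3LYP-D3(BJ)/def2-SVP in the gas phase, in enthalpy, above the separated molecules. Going from electronic energy to enthalpy at B3LYP-D3(BJ)/def2-SVP in the gas phase moves the barrier, counted from the separated molecules, by 0.5 kcal/mol: the two values count as about the same.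

Free energy is the next stop, where the computed step stands at a barrier of 31.8 kcal/mol at ωB97M-V/def2-TZVP//B3LYP-D3(BJ)/def2-SVP in the gas phase, in free energy (harmonic, 1 atm), above the separated molecules. Going from electronic energy to free energy (harmonic, 1 atm) at B3LYP-D3(BJ)/def2-SVP in the gas phase raises the barrier, counted from the separated molecules, by 14.5 kcal/mol. The treatment of low modes after Grimme gives a barrier of 31.8 kcal/mol at ωB97M-V/def2-TZVP//B3LYP-D3(BJ)/def2-SVP in the gas phase, in free energy (low modes after Grimme, 1 atm), above the separated molecules. The last choice is the standard state, which brings a barrier of 29.9 kcal/mol at ωB97M-V/def2-TZVP//B3LYP-D3(BJ)/def2-SVP in the gas phase, in free energy (harmonic, 1 M), above the separated molecules. Going from electronic energy to free energy (harmonic, 1 M) at B3LYP-D3(BJ)/def2-SVP in the gas phase raises the barrier, counted from the separated molecules, by 12.6 kcal/mol. With low modes after Grimme, that standard state gives a barrier of 29.9 kcal/mol at ωB97M-V/def2-TZVP//B3LYP-D3(BJ)/def2-SVP in the gas phase, in free energy (low modes after Grimme, 1 M), above the separated molecules.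

That leaves where the step leads. The path ends with a reaction energy of -52.3 kcal/mol at ωB97M-V/def2-TZVP//B3LYP-D3(BJ)/def2-SVP in the gas phase, in electronic energy, between the minima at the two ends of the path. The geometry method gives a reaction energy of -47.6 kcal/mol at B3LYP-D3(BJ)/def2-SVP in the gas phase, in electronic energy, between the minima at the two ends of the path. The separated molecules show a reaction energy of -57.6 kcal/mol at ωB97M-V/def2-TZVP//B3LYP-D3(BJ)/def2-SVP in the gas phase, in electronic energy, between the separate, relaxed molecules of the two sides. The blind forecast of -58.0 kcal/mol for the reaction energy in electronic energy between the separate, relaxed molecules of the two sides at ωB97M-V/def2-TZVP//B3LYP-D3(BJ)/def2-SVP in the gas phase lies 0.4 kcal/mol under the calculated value and counts as a hit.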